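Each terminal carbon in `FC(F)(F)/[CH:9]=[CH:2]/[CH+]/[CH:3]=[CH:1]/C(F)(F)F>>FC(F)(F)[C@@H:9]1[CH+:2]C=[CH:3][C@H:1]1C(F)(F)F` carries a trifluoromethyl group, C9 at one end and C1 at the other, and each of these two atoms also bears one hydrogen. The step drawn here, read from left to right, is a 4 pi electrocyclic ring closure of a pentadienyl cation. The reactant is an open chain of five carbons, running C9, C2, an unlabelled middle carbon, C3 and C1, with the two trifluoromethyl groups attached at its ends. The positive charge is drawn on the middle carbon, which bears one hydrogen and no other substituent. A double bond stands on either side of it, C9-C2 on one side and C3-C1 on the other, and both are drawn trans. C2 and C3 each carry one hydrogen, so the two atoms flanking the charge hold no substituent beyond hydrogen. Every fluorine stands on a carbon attached to C9 or C1, and none stands on the chain itself. The two ends of the chain are the atoms that join: C9-C1 forms as the new bond of this step, and no bond breaks. C9-C2 drops to a single bond, and C3-C1 drops to a single bond. The product is a five-membered ring. In it, C9 and C1 are neighbours, each drawn as a stereocentre bearing a trifluoromethyl group and a hydrogen; the positive charge is drawn on C2, and the one remaining double bond joins C3 to the formerly charged carbon. The geometries come from B3LYP-D3(BJ)/def2-SVP; the barriers, electronic energies in the gas phase, count from the reactant at its lowest located minimum. The barrier of this step: 11.6 kcal/mol at M06-2X/def2-TZVP; 10.2 kcal/mol at ωB97M-V/def2-TZVP; the move, -1.4 kcal/mol. Among the 188 steps of its class computed alike the median move is -1.2 kcal/mol; between -1.7 kcal/mol and -0.8 kcal/mol lie eight of ten: this step lies inside that span. What to allow for on a next step of this class computed alike: 0.5 kcal/mol around the barrier at M06-2X/def2-TZVP with the class's median added, as in eight of ten or more of these steps. On this step itself 11.6 kcal/mol with the median added gives 10.4 kcal/mol, 0.2 kcal/mol from the 10.2 kcal/mol at ωB97M-V/def2-TZVP: within that allowance; taken as it is, the barrier at M06-2X/def2-TZVP misses that at ωB97M-V/def2-TZVP by 1.4 kcal/mol; this step is itself among the 188 steps counted.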